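Which groups sit at the reacting atoms of this step? `CCC/[N:3]=[C:9](\C)[N:6]=[N+:7]=[N-:5]>>CCC[n:3]1[c:9](C)[n:6][n:7][n:5]1`

As drawn, from left to right, this step is an azide-tetrazole ring closure.

What stands at each end of the new bond? N3 carries the propyl group and is joined by a double bond to C9, which carries the methyl group; the drawing places these two groups on the same side of N3-C9. N5 is the terminal nitrogen of the azide group and bears the formal minus charge. N7, its neighbour, bears the formal plus charge, and N6 links the azide group to C9.

What is each molecule? On the left stands an open chain with no ring. On the right stands a single ring of five atoms, four nitrogens and one carbon, with no formal charges.

Which bonds are new and which are gone? N3-N5 forms, and this one new bond closes the ring. No bond is lost outright. With the ring drawn in localised bonds, N3-C9 and N6-N7 each drop to a single bond and C9-N6 rises to a double bond.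

Geometries, harmonic frequencies and energies are all computed at B3LYP-D3(BJ)/def2-SVP in the gas phase; in this class one molecule becomes another; for both reaction energies the reactant side's energy is taken off the product side's: a difference between the reactant and the product, each at its lowest located minimum; 298.15 K, every species an ideal gas at 1 atm. The correction of this step is +3.4 kcal/mol: its reaction energy is -17.5 kcal/mol in electronic energy and -14.1 kcal/mol in free energy. Of this correction +1.2 kcal/mol is zero-point energy and thermal enthalpy and +2.2 kcal/mol the entropy term. Over all 14,077 computed steps in which one molecule becomes another, whatever their class, none larger than 26 non-hydrogen atoms, the median of the corrections is 0.0 kcal/mol and four in five fall between -1.7 kcal/mol and +2.8 kcal/mol; for a step whose class is not counted, that gives: the electronic reaction energy as it stands, margin 2.8 kcal/mol. In this one class 401 steps are counted: median correction +2.2 kcal/mol, four fifths of them between +1.9 kcal/mol and +2.7 kcal/mol; the step told here stands over that range. To estimate the reaction energy in free energy of a further step of this class, add 2.2 kcal/mol to its electronic reaction energy and allow 0.5 kcal/mol, that range's farthest reach from its median; the two margins come from how far the corrections scatter; the error of the level itself is in neither. On this step the coarser rule adds nothing: -17.5 kcal/mol against -14.1 kcal/mol computed, 3.4 kcal/mol apart, outside the coarser rule's margin of 2.8 kcal/mol. With the class's median instead, -17.5 kcal/mol plus 2.2 kcal/mol makes -15.3 kcal/mol, 1.2 kcal/mol away from the computed -14.1 kcal/mol, outside the class's margin of 0.5 kcal/mol; of the two the class's rule lands nearer.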